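`CO[C:3](=[CH2:7])[N-:6][N+:5]#[C:1]CC(C)C`

Same in both reactions: a chain with a methoxy group and a methylene end, C7, on C3, then N6, N5 and C1, with the formal negative charge on N6 and the formal positive charge on N5. C7 carries two hydrogens and nothing else. C1 is triple-bonded to N5 in the reactant. One new bond closes the chain, C1-C7, and as drawn C1-N5 drops to a double bond and C3-C7 drops to a single bond while N6-C3 rises to a double bond. The product is a five-membered ring.

The isobutyl member as drawn: `CO[C:3](=[CH2:7])[N-:6][N+:5]#[C:1]CC(C)C>>CO[C:3]1=[N:6][N:5]=[C:1](CC(C)C)[CH2:7]1`. The 4-fluorophenyl member as drawn: `CO[C:3](=[CH2:7])[N-:6][N+:5]#[C:1]c1ccc(F)cc1>>CO[C:3]1=[N:6][N:5]=[C:1](c2ccc(F)cc2)[CH2:7]1`.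

The one change is the group on C1: an isobutyl group joined through its methylene carbon, or a 4-fluorophenyl group joined through a ring carbon. The change therefore sits directly on an atom that gains a bond, and C7, the partner atom of that bond, stays untouched. Open questions for these notes: how high is the barrier in each member, how long is the new bond at each transition state, and where does each step end?

Convention for everything below: energies are given in electronic energy at ωB97M-V/def2-TZVP//B3LYP-D3(BJ)/def2-SVP in the gas phase and a barrier is counted from the reactant at its lowest located minimum, unless something else is named. With the group on C1 exchanged, from the 4-fluorophenyl member to the isobutyl member the barrier in electronic energy above the reactant at its lowest located minimum at ωB97M-V/def2-TZVP//B3LYP-D3(BJ)/def2-SVP in the gas phase goes up by 2.3 kcal/mol, from 11.5 kcal/mol to 13.8 kcal/mol.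

Now the two transition states, one beside the other. Bond orders are Wiberg bond orders in the IAO basis, at B3LYP-D3(BJ)/def2-SVP. On position along the path, the transition state is early in both members.

The group stands on C1. The bond to ask about is C1-C7, the one that C1 gains in this step. How long is it at each saddle point? C1-C7 at the transition state of the 4-fluorophenyl member, 2.49 Å, and that bond at the transition state of the isobutyl member, 2.48 Å, are about the same.

Then the end of the step: where does each member land once the ring has closed? The reaction energy in electronic energy between the reactant and the product, each at its lowest located minimum at ωB97M-V/def2-TZVP//B3LYP-D3(BJ)/def2-SVP in the gas phase for the isobutyl member, -52.9 kcal/mol, is higher than that for the 4-fluorophenyl member, -56.0 kcal/mol.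

One last pair to hold beside the barriers above comes from the calculation that gave the geometries. The barrier in electronic energy above the reactant at its lowest located minimum at B3LYP-D3(BJ)/def2-SVP in the gas phase for the isobutyl member, 17.2 kcal/mol, is higher than that for the 4-fluorophenyl member, 14.6 kcal/mol.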